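Which bonds have to be made and which broken in `O=CC1C[CH:4]1[C:5](=O)[CH3:7]>>O=CC1C[CH2:4]1.O=[C:5]=[CH2:7]`? C4-H7 forms, and its hydrogen comes from the methyl group of the acetyl side chain, so C7-H7 breaks. C4-C5 breaks as well, which severs that side chain from the three-membered ring. C7-C5 gains double-bond character. The ring with its aldehyde group remains as `O=CC1C[CH2:4]1`, now carrying the former H7 on C4, and C5 with its oxygen and C7 leaves as `[CH2:7]=[C:5]=O`. At the saddle point the reacting atoms H7, C4, C5 and C7 form a ring of four atoms.

A single number for this step tells nothing until its level is named. The saddle point and the minima on both sides were optimised at B3LYP-D3(BJ)/def2-SVP in the gas phase, and each other level here is a single point on those geometries. The level is B3LYP-D3(BJ)/def2-SVP in the gas phase and the energies are given in electronic energy, unless something else is named; a barrier is counted from the minimum at the reactant end of the path.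

Two questions are open. What does each other level do to the barrier, and how high is the barrier at each one? Begin with what has to be known about B3LYP/def2-SVP: what does the dispersion term do to this number? At B3LYP-D3(BJ)/def2-SVP, in electronic energy, the D3(BJ) dispersion term moves the barrier, counted from the minimum at the reactant end of the path, by 0.6 kcal/mol, which counts as about the same. The next thing to ask about is M06-2X/def2-TZVP, which changes functional and basis set at once. What happens to the barrier there? Set against B3LYP-D3(BJ)/def2-SVP, M06-2X/def2-TZVP//B3LYP-D3(BJ)/def2-SVP raises the barrier, counted from the minimum at the reactant end of the path, by 1.1 kcal/mol, both in electronic energy in the gas phase.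

Only now come the barriers themselves. How high does the saddle point stand over the minimum at the reactant end? Level by level, the barrier in electronic energy above the minimum at the reactant end of the path in the gas phase, always with the saddle point and the minima on both sides as optimised at B3LYP-D3(BJ)/def2-SVP, comes to 87.7 kcal/mol at B3LYP-D3(BJ)/def2-SVP, 88.3 kcal/mol at B3LYP/def2-SVP and 88.8 kcal/mol at M06-2X/def2-TZVP.

One question remains: what separates the minima at the two ends of the path? The calculation finds a reaction energy in electronic energy between the minima at the two ends of the path at B3LYP-D3(BJ)/def2-SVP in the gas phase that comes to 28.3 kcal/mol. Next in the same order of levels stands a reaction energy in electronic energy between the minima at the two ends of the path at B3LYP/def2-SVP//B3LYP-D3(BJ)/def2-SVP in the gas phase that comes to 27.4 kcal/mol. The last entry to check is a reaction energy in electronic energy between the minima at the two ends of the path at M06-2X/def2-TZVP//B3LYP-D3(BJ)/def2-SVP in the gas phase that comes to 26.7 kcal/mol.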